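The bonds to be made and the bonds to be given up can all be read from the drawing: `CC(=O)[C:6]#[N+:3][O-:1].C/[CH:2]=[CH:4]/[N+](=O)[O-]>>CC(=O)[C:6]1=[N:3][O:1][C@H:2](C)[C@H:4]1[N+](=O)[O-]`. The step drawn here, read from left to right, is a 1,3-dipolar cycloaddition of a nitrile oxide to an alkene. Two bonds have to be made, C6-C4 and O1-C2. C6-N3 drops to a double bond, from the triple bond of the nitrile oxide. C4-C2 drops to a single bond, from the double bond of the alkene. N3 and O1 stay joined on both sides of the arrow, by a bond drawn single each time.

Now the two partners as a chemist reads them. The nitrile oxide `CC(=O)[C:6]#[N+:3][O-:1]` is a short, linear-looking chain as written: an acetyl group on C6, C6 triple-bonded to N3, and N3 bonded to O1. N3 carries the formal plus charge and O1 the formal minus charge. The reacting ends of this three-atom unit are C6 and O1. The alkene `C/[CH:2]=[CH:4]/[N+](=O)[O-]` has C2 and C4 joined by a double bond, with its two substituents drawn trans. C2 bears a methyl group and one hydrogen; C4 bears a nitro group and one hydrogen. The pairing as drawn puts the carbon end of the nitrile oxide on the nitro-bearing carbon, and the oxygen end on the methyl-bearing carbon. Every bond within the acetyl, methyl and nitro groups is drawn the same on both sides.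

The product `CC(=O)[C:6]1=[N:3][O:1][C@H:2](C)[C@H:4]1[N+](=O)[O-]` has a new ring of five atoms, C6, N3, O1, C2 and C4, with the acetyl group on C6, the formal charges on N3 and O1 gone, and C2 and C4 drawn as stereocentres.

Geometries from B3LYP-D3(BJ)/def2-SVP; on them electronic energies in the gas phase, barriers from the separated molecules. This step's barrier reads 14.5 kcal/mol at M06-2X/def2-TZVP and 11.4 kcal/mol at ωB97M-V/def2-TZVP, a move by -3.1 kcal/mol. Of its class 1,453 steps are computed alike: for them that move has a median of -3.1 kcal/mol, and eight of ten lie between -3.7 kcal/mol and -2.2 kcal/mol: this step lies inside that span. Add the class's median to a barrier at M06-2X/def2-TZVP: in eight of ten or more of these steps the sum lay within 0.9 kcal/mol of the barrier at ωB97M-V/def2-TZVP; on a next step of the class allow for as much. On this step itself 14.5 kcal/mol with the median added gives 11.4 kcal/mol, 0.0 kcal/mol from the 11.4 kcal/mol at ωB97M-V/def2-TZVP: within that allowance.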